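Which bonds change in `N#C[C:3]1=[C:2](C#N)[C@H:10]2[CH2:5][CH2:11][C@@H:6]1[CH:1]=[C:4]2c1ccoc1>>N#C[c:3]1[c:2](C#N)[cH:10][c:4](-c2ccoc2)[cH:1][cH:6]1.[CH2:5]=[CH2:11]`, and what barrier does that step have?

The step drawn here, read from left to right, is a retro-Diels-Alder loss of an alkene from a bicyclooctadiene to an arene.

Two bonds have to break: C10-C5 and C6-C11. Between atoms that are not already bonded, nothing new is made. To see where those two bonds sit, start from the reactant. C10 and C6 are its bridgeheads, each bearing one hydrogen, and three bridges run between them. One bridge is C5 and C11, two methylene carbons joined by a single bond, with C5 on C10 and C11 on C6. A second bridge is C2 and C3, joined by a double bond, with a cyano group on each, C2 on C10 and C3 on C6. The third bridge is C4 and C1, also joined by a double bond, with C4 on C10 and C1 on C6. C4 carries a furan ring, attached through a ring carbon that is not bonded to the ring oxygen, and C1 carries one hydrogen.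

The two methylene carbons leave as ethene, and C11-C5 rises to a double bond. In the ring through C10, C2, C3, C6, C1 and C4, the bonds C10-C2, C10-C4, C3-C6 and C6-C1 gain double-bond character, and C2-C3 and C1-C4, drawn double in the reactant, give up bond order. That ring is the new arene ring of the product, with cyano groups on the neighbours C2 and C3, the furan ring on C4, and one hydrogen each on C1, C6 and C10.

Geometries from B3LYP-D3(BJ)/def2-SVP; on them electronic energies in the gas phase, barriers from the reactant at its lowest located minimum.

The barrier of this step: 31.2 kcal/mol at B3LYP-D3(BJ)/def2-SVP; 28.6 kcal/mol at B3LYP-D3(BJ)/def2-TZVP; the move, -2.6 kcal/mol.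

For that change the class's median is -2.5 kcal/mol over 78 steps computed alike; eight of ten lie between -2.8 kcal/mol and -2.1 kcal/mol; this step lies inside that span.

Add the class's median to a barrier at B3LYP-D3(BJ)/def2-SVP: in eight of ten or more of these steps the sum lay within 0.4 kcal/mol of the barrier at B3LYP-D3(BJ)/def2-TZVP; on a next step of the class allow for as much.

This step's own sum, 28.7 kcal/mol, misses its barrier at B3LYP-D3(BJ)/def2-TZVP by 0.1 kcal/mol: within the allowance. With the geometries unchanged, a better level, ωB97M-V/def2-TZVP, gives this step a barrier of 37.1 kcal/mol.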